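Bonds to make and break in `CC(=O)[C:6]1=[CH:5][CH:2]=[CH:3][C@H:4]1[Si:1](C)(C)C>>CC(=O)[C:6]1=[CH:4][C@H:3]([Si:1](C)(C)C)[CH:2]=[CH:5]1`: Si1-C3 forms and Si1-C4 breaks. Those are the only two bonds that appear or vanish; the other four changes are changes of order inside the ring.

Walk round the reactant ring, atom by atom. It is a five-membered carbon ring: C6, C5, C2, C3, C4, and back to C6. C6 carries the acetyl group and is double-bonded to C5. C2 and C3 share the second double bond, and a single bond, C2-C5, joins the two double bonds into a diene. C4 is the one saturated ring carbon. It bears a hydrogen and the trimethylsilyl group, and its ring neighbours are C3 and C6. The silicon therefore starts on C4, and its destination, C3, is directly bonded to C4: the group crosses one edge of the ring. It stays whole, with its three methyl groups untouched, and the acetyl group stays on C6.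

Now the ring as it has to end up. C3 becomes the saturated carbon, holding its hydrogen and the silicon. C4 gives up the silicon and keeps its hydrogen, and C4-C6 rises to a double bond. C3-C2 drops to a single bond. C2-C5 rises to a double bond. C5-C6 drops to a single bond. Each ring carbon keeps the hydrogens it had, so no hydrogen moves, and the drawn stereocentre passes from C4 to C3. The product ring still has five carbons and two double bonds joined as a diene. C6 is an end of the diene in the reactant and an inner carbon of it in the product.

How high is the barrier for carrying Si1 across that one ring edge?

Energies are electronic, at B3LYP-D3(BJ)/def2-SVP; the barrier is counted from the minimum at the reactant end of the path; each number in a solvent rests on single points at the gas-phase geometries and is set against the gas phase; 0.5 kcal/mol or less counts as about the same. For this shift the calculation finds a barrier of 14.6 kcal/mol in the gas phase. For acetonitrile, the conductor-like model lowers the barrier by 1.4 kcal/mol; SMD lowers it by 1.3 kcal/mol. For toluene, the conductor-like model lowers the barrier by 0.8 kcal/mol; SMD lowers it by 0.6 kcal/mol. Of the two solvents in the conductor-like model, acetonitrile gives the lower barrier, by 0.6 kcal/mol. By charge is meant the IAO charge. The labelled atoms are Si1, the silicon of the trimethylsilyl group, and the ring carbons C2, C3, C4, C5 and C6, as drawn; at them Si1-C3 forms, Si1-C4 breaks, C4-C6 and C2-C5 rise to double bonds, and C3-C2 and C5-C6 drop to single bonds. Signs aside, the labelled atoms bear about as much charge at the transition state as at the reactant end of the path. In every 100 steps computed alike whose labelled atoms bear about as much charge, signs aside, at the transition state, acetonitrile in the conductor-like model lowers the barrier in 51, raises it in 16 and leaves it about the same in 33: this step belongs to the 51 with the lower barrier; in SMD acetonitrile lowers this step's barrier.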